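Notes to self on the sulfoxide elimination of `[CH3:8][C@H:5](C(=O)N(C)C)[S@@:2](C)=[O:7]`. Bonds that have to be made and broken: H8-O7 forms, H8-C8 breaks, C5-S2 breaks, S2-O7 drops to a single bond, and C8-C5 rises to a double bond. With labels the whole thing is `CN(C)C(=O)[C@@H:5]([CH3:8])[S@@:2](C)=[O:7]>>CN(C)C(=O)[CH:5]=[CH2:8].C[S:2][OH:7]`.

Reading the reactant as drawn, `CN(C)C(=O)[C@@H:5]([CH3:8])[S@@:2](C)=[O:7]`: C5 carries three things that matter, namely the sulfur S2, the methyl carbon C8 and the carbonyl carbon of the dimethylamide group. S2 carries its own methyl group and the oxygen O7. H8 is one of the hydrogens on C8. Going round the reacting atoms gives H8, C8, C5, S2, O7 and back to H8. The products are the acrylamide `[CH2:8]=[CH:5]C(=O)N(C)C` and the sulfenic acid `C[S:2][OH:7]`, which takes S2, O7 and H8 away with it. In the transition state, the amide carbonyl group is given as s-cis to the forming C8-C5 double bond.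

Questions I want answered while walking the path. Where do the atoms stand at a point near the reactant end, and what is the energy there? Where on the path does the transition state lie? Do the three bonds change in one go or in separate stages? How high is the barrier, and how does it look at the second level? What is left of the old bonds on the product side of the top?

Conventions, so I do not have to look them up again: the level is B3LYP-D3(BJ)/def2-SVP in the gas phase and the energies are given in electronic energy, unless something else is named; a barrier is counted from the minimum at the reactant end of the path. Also, by bond order is meant the Wiberg bond order in the IAO basis, by charge the IAO charge.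

Start near the reactant end and look at the gap between H8 and O7, and at the link from C5 to sulfur: at 26% of the stretch of the path in which the bonds change the electronic energy at B3LYP-D3(BJ)/def2-SVP in the gas phase is 7.3 kcal/mol above the minimum at the reactant end of the path, with H8-O7 at 1.89 Å (bond order 0.07), H8-C8 at 1.11 Å (0.87), C5-S2 at 2.16 Å (0.66).

Next thing to look for is the top of the path. In the calculation, the transition state lies at 64% of the stretch of the path in which the bonds change. Taking the bond changes as the yardstick, judged by how far the bond changes have come, the transition state is central.

Now the question of stages. Along the path the bonds change in one stage. For each bond there is a midpoint marker, worth noting one by one. C5-S2 reaches half of its change at 60% of the stretch of the path in which the bonds change. H8-O7 reaches half of its change at 63% of that stretch. H8-C8 reaches half of its change at 64% of that stretch.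

Height of the top: the path itself has a barrier of 19.4 kcal/mol in electronic energy above the minimum at the reactant end of the path at B3LYP-D3(BJ)/def2-SVP in the gas phase. A single point on the same geometry yields a barrier of 32.3 kcal/mol in electronic energy above the minimum at the reactant end of the path at ωB97M-V/def2-TZVP//B3LYP-D3(BJ)/def2-SVP in the gas phase.

Finally, step past the top and check where H8 now sits between C8 and O7, and what remains between C5 and S2: at 74% of the stretch of the path in which the bonds change the electronic energy at B3LYP-D3(BJ)/def2-SVP in the gas phase is 13.5 kcal/mol above the minimum at the reactant end of the path, with H8-O7 at 1.03 Å (bond order 0.69), H8-C8 at 1.63 Å (0.17), C5-S2 at 2.54 Å (0.18).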